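`CC(C)(F)[C:7]#[CH:9].C[BH:1]C>>CC(C)(F)[C:7](=[CH2:9])[B:1](C)C`

`CC(C)(CC#N)[C:7]#[CH:9].C[BH:1]C>>CC(C)(CC#N)[C:7](=[CH2:9])[B:1](C)C`

One class holds both reactions shown: taken from left to right as drawn, either one is a hydroboration of an alkyne by a free monomeric borane, boron and hydrogen adding to one side over four centres.

The single change between the two structures is one group: the fluoro member carries a fluorine atom where the cyanomethyl member carries a cyanomethyl group, a methylene carbon bearing a cyano group. On the left-hand side of each reaction stand two molecules. One is a terminal alkyne, with C7 and C9 joined by a triple bond, a hydrogen on C9, and C7 bonded to a carbon that holds two methyl groups and the varied group. The other is dimethylborane, in which B1 holds two methyl groups and H1. On the right-hand side stands one molecule, an alkene with a methylene end at C9 and a dimethylboryl group on C7. The same bonds change in both reactions. The right-hand side has two bonds that the left-hand side lacks, C7-B1 and C9-H1. The B1-H1 bond is gone. C7-C9 is a triple bond on the left and a double bond on the right. On both sides the varied group stands on the carbon bonded to C7, next to an atom whose bonds change.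

Neither the kind of energy nor the level changes: each number is an electronic reaction energy at B3LYP-D3(BJ)/def2-SVP; both reaction energies are defined alike: the difference between the separate, relaxed molecules of the two sides, with the left-hand side subtracted; lower means further towards the negative; at 1.0 kcal/mol or less apart, two reaction energies are too close to call; in the solvent model no structure is relaxed again: reactants and products stand as optimised in the gas phase. The fluoro member has a reaction energy of -54.9 kcal/mol in the gas phase, the cyanomethyl member one of -49.5 kcal/mol; the two differ by 5.4 kcal/mol, with the fluoro member the lower. In a conductor-like polarizable continuum model of toluene the fluoro member shows a reaction energy of -53.7 kcal/mol, the cyanomethyl member one of -48.4 kcal/mol; the two differ by 5.3 kcal/mol, with the fluoro member the lower. The difference, the cyanomethyl member's reaction energy less the fluoro member's, is what a formal exchange would cost or give: the cyanomethyl member's reaction forwards together with the fluoro member's backwards. Between the gas phase and the conductor-like model of toluene the shifts in reaction energy are +1.2 kcal/mol for the fluoro member, +1.1 kcal/mol for the cyanomethyl member: the difference goes from +5.4 kcal/mol to +5.3 kcal/mol, a change of 0.1 kcal/mol. In this class, where 75 pairs of 50 reactions are counted, a reaction energy shifts by 1.1 kcal/mol in the median, a difference by 0.2 kcal/mol (sizes only); eight in ten differences change by 0.2 kcal/mol at most; a lower member is named in the gas phase in 50 pairs; in the conductor-like model of toluene that member stays lower in 49, gives way in none, and the call is too close in 1; this pair is part of that count. Looking ahead to the next pair of this class, the difference in the gas phase serves as the estimate in the conductor-like model of toluene, to within 0.2 kcal/mol eight times out of ten; in 49 of the 50 ranked pairs the lower member stays the same; one reaction energy alone shifts by 1.1 kcal/mol in the median, at least double the 0.2 kcal/mol of a difference; whether the continuum model is right in itself, these counts do not say. For this pair the rule is off by 0.1 kcal/mol, a miss within the 0.2 kcal/mol that covers eight pairs in ten; the fluoro member stays the lower member, in the gas phase and in the conductor-like model of toluene.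

How often such an estimate holds was counted on some computed cases of the class; for further cases it may hold less often.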